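Exam question: for the reaction `CC[N+:6](=[CH2:9])[O-:3].CC(=O)N(C)C[C:2]#[CH:5]>>CC[N:6]1[CH2:9][C:2](CN(C)C(C)=O)=[CH:5][O:3]1`, follow the path from the reactant end to the product end and state where the transition state lies, how high the barrier is and what the energy does beyond it.

Answer: the ring of atoms in which the bonds change has five members, C9, N6, O3, C5 and C2, taken in that order around it. Three of them come from the nitrone: C9 is its methylene end, double-bonded to N6, O3 bears the formal negative charge, and N6 bears the formal positive charge and the ethyl group. The other two come from the alkyne: C2 and C5 are the carbons of its triple bond, with a hydrogen on C5 and, on C2, the methylene group bonded to the amide nitrogen. Joining the two molecules takes two new bonds, C9-C2 and O3-C5, so a ring closes. As drawn, C9-N6 drops to a single bond, and C2-C5, a triple bond on the left, is a double bond on the right. Outside the ring stand the ethyl group on N6 and the amide side chain on C2, drawn alike on both sides.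

The step drawn here, read from left to right, is a 1,3-dipolar cycloaddition of a nitrone to an alkyne.

Following the path needs its terms fixed: unless something else is named, barriers are counted from the complex of the two partners and given in electronic energy, in the gas phase, at B3LYP-D3(BJ)/def2-SVP. For the bonds, by bond order is meant the Wiberg bond order in the IAO basis, by charge the IAO charge.

The pairs to watch on the path are C9 with C2 and O3 with C5, the atoms of the two new bonds. In the calculation, 1% of the way along the stretch of the path in which the bonds change, the electronic energy at B3LYP-D3(BJ)/def2-SVP in the gas phase lies 6.9 kcal/mol above the complex of the two partners; C9-C2 measures 2.67 Å (bond order 0.06), O3-C5 measures 2.47 Å (0.07).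

Where along this stretch does the transition state lie? 41% of the stretch of the path in which the bonds change lies before the transition state.

How high does it stand? The climb comes out as a barrier that comes to 16.5 kcal/mol above the complex of the two partners, in electronic energy at B3LYP-D3(BJ)/def2-SVP in the gas phase. Beside it stands a barrier that comes to 19.9 kcal/mol above the complex of the two partners, in electronic energy at ωB97M-V/def2-TZVP//B3LYP-D3(BJ)/def2-SVP in the gas phase.

Is the transition state early or late? Early or late is judged here by the bond orders: on average the two forming bonds have come 33% of their way at the transition state (early under 40%, late over 60%), which makes it early; the place on the way, in per cent of the stretch, is a second measure.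

The path runs in one stage.

On the descent from the saddle point, the bonds to read again are C9-C2 and O3-C5. In the computed path, 74% of the way along the stretch of the path in which the bonds change, the electronic energy at B3LYP-D3(BJ)/def2-SVP in the gas phase lies 3.6 kcal/mol below the complex of the two partners; C9-C2 measures 1.72 Å (bond order 0.83), O3-C5 measures 1.78 Å (0.75).

From the point at 74% of that stretch the energy has 37.4 kcal/mol yet to fall to the minimum at the product end of the path. The calculation gives a reaction energy that comes to -41.0 kcal/mol between the minima at the two ends of the path, in electronic energy at B3LYP-D3(BJ)/def2-SVP in the gas phase.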